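`[H]/[N:2]=[CH:7]/C.C[C:8]1([CH3:9])C[CH2:5]1`

Six reacting atoms, H9, N2, C7, C5, C8 and C9, make up the ring at the saddle point of the reaction `[H]/[N:2]=[CH:7]/C.C[C:8]1([CH3:9])C[CH2:5]1>>C[CH:7]([NH2:2])[CH2:5]C[C:8](C)=[CH2:9]`. The partner `[H]/[N:2]=[CH:7]/C` holds a carbon-nitrogen double bond, C7-N2, with a hydrogen on N2 and a methyl group on C7. The partner `C[C:8]1([CH3:9])C[CH2:5]1` is a cyclopropane, a three-membered ring of C8, C5 and one further methylene carbon. C8 bears two methyl groups; C9 is one of them, and H9 is one of its hydrogens. Reading the two sides of the reaction against each other, two bonds form, C5-C7 and H9-N2, and two break, C8-C5 and C9-H9. The three-membered ring opens where C8-C5 breaks, and H9 passes from C9 to N2. C8-C9 rises to a double bond, and C7-N2 drops to a single bond. The product `[CH2:9]=[C:8](C)C[CH2:5][CH:7](C)[NH2:2]` is an open chain with an amino group on C7 and a terminal double bond between C8 and C9.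

How high does this saddle point lie, and how far does that number differ from one level of theory to another? The saddle point and the minima on both sides were optimised at B3LYP-D3(BJ)/def2-SVP in the gas phase, and every other level here is a single point on those geometries. For the energies, barriers are counted from the separated molecules; unless something else is named they are given in electronic energy, in the gas phase, at B3LYP-D3(BJ)/def2-SVP. The optimisation level itself delivers a 56.0 kcal/mol barrier in electronic energy above the separated molecules at B3LYP-D3(BJ)/def2-SVP in the gas phase.

Three further levels then treat the same structures, beginning with the one that shares the basis set of the optimisation. This single point yields a 63.4 kcal/mol barrier in electronic energy above the separated molecules at B3LYP/def2-SVP//B3LYP-D3(BJ)/def2-SVP in the gas phase. The next level, with another functional and another basis set, yields a 65.0 kcal/mol barrier in electronic energy above the separated molecules at M06-2X/def2-TZVP//B3LYP-D3(BJ)/def2-SVP in the gas phase. The remaining level yields a 65.7 kcal/mol barrier in electronic energy above the separated molecules at ωB97M-V/def2-TZVP//B3LYP-D3(BJ)/def2-SVP in the gas phase.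

What does the dispersion term contribute, and how far do the two remaining levels lie from the level of the geometry? At B3LYP-D3(BJ)/def2-SVP, in electronic energy, the D3(BJ) dispersion term lowers the barrier, counted from the separated molecules, by 7.4 kcal/mol. For the second single point, in electronic energy in the gas phase, the change from B3LYP-D3(BJ)/def2-SVP to M06-2X/def2-TZVP//B3LYP-D3(BJ)/def2-SVP raises the barrier, counted from the separated molecules, by 9.0 kcal/mol. For the third, in electronic energy in the gas phase, the change from B3LYP-D3(BJ)/def2-SVP to ωB97M-V/def2-TZVP//B3LYP-D3(BJ)/def2-SVP raises the barrier, counted from the separated molecules, by 9.7 kcal/mol.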